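`CC(=O)/[CH:9]=[N+:3](/C)[O-:4].COB(OC)[C:2]#[CH:7]`

Start with the atoms that must react. In one partner, C9 carries an acetyl group and one hydrogen and is double-bonded to N3. N3 carries a methyl group and the oxygen O4, with a formal positive charge on N3 and a formal negative charge on O4. In the other partner, C2 carries a boron atom with two methoxy groups, and C7 carries one hydrogen. The step as drawn is `CC(=O)/[CH:9]=[N+:3](/C)[O-:4].COB(OC)[C:2]#[CH:7]>>COB(OC)[C:2]1=[CH:7][C@@H:9](C(C)=O)[N:3](C)[O:4]1`.

What must change? Two bonds form, C9-C7 and O4-C2. C9-N3 drops to a single bond. In the product, C9, N3, O4, C2 and C7 make up a five-membered ring, with a double bond between C2 and C7. As drawn, from left to right, this step is a 1,3-dipolar cycloaddition of a nitrone to an alkyne.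

What shape does the saddle point have? The reacting atoms form a ring of five atoms there. It is s-trans: the oxygen of the acetyl carbonyl group lies on the side of its bond to C9 away from the double bond C9-N3.

Two questions stay open. How high is the barrier, and how much does its number shift from one level to another? The saddle point and the minima on both sides were optimised at B3LYP-D3(BJ)/def2-SVP. Here the level is B3LYP-D3(BJ)/def2-SVP in the gas phase, energies are told in electronic energy and a barrier is measured from the separated molecules, save where something else is named. The other two levels, B3LYP/6-31G(d) and PBE0-D3(BJ)/def2-SVP, are single points on those geometries.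

What does going to each of them do to the barrier? Begin with B3LYP/6-31G(d). From B3LYP-D3(BJ)/def2-SVP to B3LYP/6-31G(d)//B3LYP-D3(BJ)/def2-SVP the barrier, counted from the separated molecules, rises by 8.4 kcal/mol; both barriers are in electronic energy in the gas phase. The next functional is PBE0-D3(BJ)/def2-SVP. From B3LYP-D3(BJ)/def2-SVP to PBE0-D3(BJ)/def2-SVP//B3LYP-D3(BJ)/def2-SVP the barrier, counted from the separated molecules, falls by 1.9 kcal/mol; both barriers are in electronic energy in the gas phase.

What, then, are the barriers themselves? For the geometry's own level, the calculation gives a 4.3 kcal/mol barrier above the separated molecules, in electronic energy at B3LYP-D3(BJ)/def2-SVP in the gas phase. The first single point brings a 12.7 kcal/mol barrier above the separated molecules, in electronic energy at B3LYP/6-31G(d)//B3LYP-D3(BJ)/def2-SVP in the gas phase. The second single point brings a 2.4 kcal/mol barrier above the separated molecules, in electronic energy at PBE0-D3(BJ)/def2-SVP//B3LYP-D3(BJ)/def2-SVP in the gas phase.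

Now the two ends of the step: what energy separates the starting molecules from the product at each level? The geometry's own level has a reaction energy that comes to -42.9 kcal/mol between the separate, relaxed molecules of the two sides, in electronic energy at B3LYP-D3(BJ)/def2-SVP in the gas phase. The first single point has a reaction energy that comes to -37.0 kcal/mol between the separate, relaxed molecules of the two sides, in electronic energy at B3LYP/6-31G(d)//B3LYP-D3(BJ)/def2-SVP in the gas phase. The second single point has a reaction energy that comes to -50.4 kcal/mol between the separate, relaxed molecules of the two sides, in electronic energy at PBE0-D3(BJ)/def2-SVP//B3LYP-D3(BJ)/def2-SVP in the gas phase.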